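What sits on or next to the reacting atoms in `COC(=O)[CH:5]=[N+:3]=[N-:6].CCO[C:7]#[CH:1]>>CCO[C:7]1=[CH:1][C@@H:5](C(=O)OC)[N:3]=[N:6]1`?

As drawn, from left to right, this step is a 1,3-dipolar cycloaddition of a diazo compound to an alkyne.

On the left, `COC(=O)[CH:5]=[N+:3]=[N-:6]` has one hydrogen and the methyl ester group on C5, with the carbonyl carbon of the ester bonded to C5. C5 is double-bonded to N3, which carries the formal positive charge, and N3 is double-bonded to the terminal N6, which carries the formal negative charge. The other molecule, `[CH:1]#[C:7]OCC`, has a triple bond between C7 and C1. C7 bears the ethoxy group through its oxygen, and C1 bears one hydrogen.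

What stands on the right? The product `CCO[C:7]1=[CH:1][C@@H:5](C(=O)OC)[N:3]=[N:6]1` is a single molecule with a ring of five atoms, in the order C5, C1, C7, N6, N3. C5 is drawn with a defined configuration, and its four neighbours are hydrogen, the ester carbon, C1 and N3.

Which bonds are new, and which are gone? Two bonds form: C5-C1 and N6-C7. No pair of atoms bonded on the left is parted on the right. C5-N3 drops to a single bond. C1-C7, a triple bond on the left, is a double bond on the right. N3 and N6 carry no formal charge in the product.

Electronic energies in the gas phase are used throughout; reaction energies are differences between the separate, relaxed molecules of the two sides; one set of geometries, optimised at B3LYP-D3(BJ)/def2-SVP, serves both levels.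

From B3LYP-D3(BJ)/def2-SVP to ωB97M-V/def2-TZVP this step's reaction energy goes from -54.7 kcal/mol to -57.1 kcal/mol; the shift is -2.4 kcal/mol.

For this class (479 counted steps), the shift has a median of -2.4 kcal/mol, eight of ten from -4.2 kcal/mol to -0.6 kcal/mol; this step is among those counted and lies inside that span.

With a further step of this class in hand, the class's rule gives that step's reaction energy at ωB97M-V/def2-TZVP as the one at B3LYP-D3(BJ)/def2-SVP less 2.4 kcal/mol, usually to within 1.8 kcal/mol (how far that span reaches from its median); that margin is on the change of level alone.

On this step -54.7 kcal/mol less 2.4 kcal/mol gives -57.1 kcal/mol, which is the value computed at ωB97M-V/def2-TZVP to the tenth.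

How often such an estimate holds was counted on some computed cases of the class; for further cases it may hold less often.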